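Look at what the drawing puts on the reacting atoms in `CC[C:9]#[N+:3][CH2-:8].C[C:1]#[C:7]c1cccc(C#N)c1>>CC[C:9]1=[N:3][CH2:8][C:1](C)=[C:7]1c1cccc(C#N)c1`. As drawn, from left to right, this step is a 1,3-dipolar cycloaddition of a nitrile ylide to an alkyne.

Which groups sit on the ylide's three-atom chain? One end, C9, carries an ethyl group and is triple-bonded to N3, the atom with the formal positive charge. The other end, C8, is a methylene carbon attached to N3, and it bears the formal negative charge. And on the alkyne `C[C:1]#[C:7]c1cccc(C#N)c1`? Its two carbons carry different groups: C1 has a methyl group, and C7 has a phenyl ring with a cyano group meta to the point of attachment.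

Now turn to the other side, `CC[C:9]1=[N:3][CH2:8][C:1](C)=[C:7]1c1cccc(C#N)c1`. What is this molecule? It is a neutral five-membered ring of four carbons and one nitrogen, with no formal charge anywhere. Which bonds are new? There are two. C9-C7 forms, joining the ethyl-bearing carbon to the aryl-bearing carbon, and C8-C1 forms, joining the methylene carbon to the methyl-bearing carbon. Which bonds are gone? No bond breaks as drawn. C7-C1 is a triple bond in the alkyne and a double bond in the ring, with the methyl group at one end and the aryl group at the other. The carbon-nitrogen triple bond of the ylide appears as a double bond in the ring, with the ethyl group on its carbon. What do you find at C8 on this side? It is a ring methylene between N3 and C1.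

Reaction energies are differences between the separate, relaxed molecules of the two sides; the geometries come from B3LYP-D3(BJ)/def2-SVP and stay the same at both levels; the comparison is of electronic energies in the gas phase. This step's reaction energy is -89.1 kcal/mol at M06-2X/def2-TZVP and -94.9 kcal/mol at ωB97M-V/def2-TZVP: a shift of -5.8 kcal/mol. Among the 296 steps counted for this class, the median shift is -4.8 kcal/mol, with eight of ten between -5.7 kcal/mol and -4.2 kcal/mol; this step, one of those counted, lies under that span. As to a further step of the class, the class's rule gives that step's reaction energy at ωB97M-V/def2-TZVP as the one at M06-2X/def2-TZVP less 4.8 kcal/mol; 0.9 kcal/mol is the margin, that span's farthest reach from its median; the margin is on the shift between the two levels alone, not on how accurate either level is. On this step: -89.1 kcal/mol less 4.8 kcal/mol gives -93.9 kcal/mol; the calculation at ωB97M-V/def2-TZVP has -94.9 kcal/mol, 1.0 kcal/mol away, outside the margin.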